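`C=C[N@H+:2]([O-:9])[CH2:1]C`

The bond to be made is C1-O9 and the bond to be broken is C1-N2, in the step `C=C[N@H+:2]([O-:9])[CH2:1]C>>C=C[NH:2][O:9][CH2:1]C`. In this step a carbon-oxygen bond forms and a carbon-nitrogen bond breaks; the steps of its class, steps that start from one molecule, taken from a public data set and computed anew, all share this pattern of bonds between the same elements. Of a structure only the changing bonds, and which of them have an atom in common, decide on membership; 10 non-hydrogen atoms is the largest member's size.

What does the reactant carry at its reacting atoms? It is a single neutral molecule with two formal charges on neighbouring atoms: N2 is positive and O9 is negative. N2 has four substituents, namely O9, one hydrogen, a vinyl group and C1, and the drawing fixes its configuration as a stereocentre. O9 has N2 as its one partner.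

And C1? It is the methylene carbon of an ethyl group, bearing two hydrogens and the methyl group, and N2 is its link to the rest of the molecule.

How are the two changing bonds related? They share C1, and their other ends, N2 and O9, are directly bonded to each other in the reactant. The ethyl group changes place between two neighbouring atoms.

What is new in the product? The new bond gives O9 a second partner, C1, and N2 is left with three substituents. Both formal charges are gone, and the molecule is an uncharged chain with O9 between N2 and C1.

Barriers from the minimum at the reactant end of the path, in electronic energy, in the gas phase, on geometries optimised at B3LYP-D3(BJ)/def2-SVP. The barrier of this step: 53.4 kcal/mol at B3LYP/def2-SVP; 54.1 kcal/mol at B3LYP-D3(BJ)/def2-SVP; the move, +0.7 kcal/mol. Over 145 steps of the class, computed alike, that change has a median of +0.8 kcal/mol; its middle eight tenths run from +0.2 kcal/mol to +1.2 kcal/mol: this step lies inside that span. An estimate for a next step of the class computed alike: its barrier at B3LYP/def2-SVP and the class's median on top, 0.6 kcal/mol either way, for the barrier at B3LYP-D3(BJ)/def2-SVP; eight of ten or more of the counted steps bear that out. 0.7 kcal/mol is this step's miss with nothing added, 0.1 kcal/mol its miss with the median added (53.4 kcal/mol gives 54.2 kcal/mol, against 54.1 kcal/mol at B3LYP-D3(BJ)/def2-SVP); the second is within the allowance. This step is itself among the 145 steps counted.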